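How close does the isopropyl radical come to the substrate at the transition state, and how high is the barrier there?

Here is the step as drawn: `O=C1O[C@@]23[C@]4(C([C:4](=[CH2:2])[C@H](C[C@@H]4OC(=O)C)C2)=O)CC[C@H]([C@]3(C)CC1)C(C)=C.C[CH:8]C>>[C@H]1(CC[C@]23[C@@H](OC(=O)C)C[C@@H]([C:4]([CH2:2][CH:8](C)C)C3=O)C[C@@]32[C@]1(CCC(O3)=O)C)C(=C)C`. What happens here is an attack of a carbon radical at the unsubstituted end of an alkene that bears a carbonyl group.

Which bonds have to change? One bond forms: C2-C8, between the methylene carbon C2 and the radical carbon C8. No drawn bond breaks. C2-C4 is a double bond in the substrate, and in the product it becomes a single bond, with the radical centre drawn on C4.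

What sits on the reacting atoms? C2 carries two hydrogens in the substrate. C4 carries the carbonyl group and a ring carbon. C8 carries two methyl groups. In the product, C2 is a methylene link between C4 and C8.

So you have two questions about the geometry. How far apart are C2 and C8 in the transition state? And how much has C2-C4 stretched there? The transition state shows C2-C8 of length 2.40 Å at the transition state and a C2-C4 distance of 1.35 Å at the saddle. For the alkene bond, compare that with C2-C4 of length 1.32 Å at the reactant end and a C2-C4 distance of 1.48 Å at the product end of the path. The new bond in the product shows C2-C8 measuring 1.55 Å at the product end of the path.

Now, how high is the climb? For the energies, gas-phase free energy (298 K and 1 atm, low modes treated after Grimme) is meant, measured from the complex of both partners. A neural network potential named OrbMol v2 supplied the energies and coordinates. The climb comes out as a barrier of 3.8 kcal/mol. And where does the step finish? The computation returns a reaction energy that comes to -27.3 kcal/mol between the two end minima. Only one starting conformer and arrangement of the partners was followed. The potential stands in for ωB97M-V in def2-TZVPD.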